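The forecaster began with one drawing, `C[SiH:9](C)[O:8]/[C:1](C(F)(F)F)=[CH:4]\[C:2](CC#N)=[O:5]>>C[SiH:9](C)[O:5]/[C:2](CC#N)=[CH:4]\[C:1](C(F)(F)F)=[O:8]`. The forecaster pictured a five-coordinate silicon at the transition state, bridging O5 and O8 through two long partial bonds.

As drawn, from left to right, this step is a 1,5-shift of a silyl group between the two oxygens of a silyl enol ether of a 1,3-dicarbonyl compound.

What can be read off before anyone reasons further? In the reactant O8 carries the silyl group and sits on C1, which also bears the trifluoromethyl group. C1 is double-bonded to C4, C4 is joined to C2, and C2 bears the cyanomethyl group and the carbonyl oxygen O5. In the product silicon sits on O5, and O8 is the carbonyl oxygen beside the trifluoromethyl group. So O5-Si9 forms and O8-Si9 breaks. C1-O8 rises to a double bond, and so does C2-C4. O5-C2 drops to a single bond, and so does C4-C1.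

What would decide where the saddle point lies between the two ends? The forecaster reasoned that a carbonyl beside the trifluoromethyl group would be destabilised, which should leave the product side somewhat uphill. The transition state should then sit displaced toward the product, with the forming O5-Si9 bond somewhat shorter than the breaking O8-Si9 bond. The forecaster judged the saddle region here to be flat and nearly symmetric, so the displacement should stay small. Both silicon-oxygen distances were expected to be long, and the transition state was expected to be central.

And how hard should the step be? The forecaster argued that the small dimethylsilyl group would reach five-coordination readily. It reasoned that the trifluoromethyl group would weaken the donor strength of O8 and would thereby help the breaking bond. It expected O5 to be a reasonably good acceptor. From these points the forecaster inferred a single figure for the free-energy barrier.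

Three things now need numbers: the two silicon-oxygen distances, the position of the saddle point, and its height. The bond that breaks comes first. The calculation has O8-Si9 at 1.73 Å at the reactant end of the path. It then stands as O8-Si9 at 1.94 Å at the transition state. The forecast of 1.98 Å for O8-Si9 was 0.04 Å too long, which counts as a hit.

What of the bond that forms? The computed path ends with O5-Si9 at 1.73 Å at the product end of the path. The saddle point itself carries O5-Si9 at 1.98 Å at the transition state. The forecast of 1.93 Å for O5-Si9 was 0.05 Å too short, which counts as a hit. O5-Si9 at the transition state, 1.98 Å, is longer than O8-Si9, 1.94 Å.

A length is one measure, and a sceptic wants a second. By bond order is meant the Wiberg bond order in the IAO basis, by charge the IAO charge, at B3LYP-D3(BJ)/def2-SVP. The two bonds to silicon show O5-Si9 with a bond order of 0.42 at the transition state and O8-Si9 with a bond order of 0.43. Along the carbon chain the computed structure has C2-C4 with a bond order of 1.31 and C4-C1 with a bond order of 1.39. The carbon-oxygen bonds have C1-O8 with a bond order of 1.41 and O5-C2 with a bond order of 1.46.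

Those are snapshots of one structure, and they need both ends of the path as a scale. How far does each bond stand between its two ends? O5-Si9 stands at 60% of its change in bond order, and O8-Si9 stands at 37% of its change in bond order. On average the two forming and breaking bonds stand at 49% of their change in bond order. The blind forecast that the transition state would be central holds: the saddle point is central.

Has charge moved among the three atoms at the centre of the exchange? For the oxygen that starts bound to silicon, the calculation sets a charge of -0.52 e on O8 at the reactant end of the path beside a charge of -0.44 e on O8 at the transition state. For the oxygen that starts as the carbonyl, it sets a charge of -0.42 e on O5 at the reactant end of the path beside a charge of -0.45 e on O5 at the transition state. Silicon itself goes from a charge of 1.16 e on Si9 at the reactant end of the path to a charge of 1.13 e on Si9 at the transition state.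

Does a minimum interrupt the way from one end to the other? The path runs in two stages through a single transition state, with no minimum between them.

Only the energies remain, and an energy means nothing until its zero is named. Barriers are counted from the minimum at the reactant end of the path; unless something else is named they are given in free energy (harmonic, 1 atm), in the gas phase, at ωB97M-V/def2-TZVP//B3LYP-D3(BJ)/def2-SVP. How do the two ends compare? The calculation yields a reaction energy in free energy (harmonic, 1 atm) between the minima at the two ends of the path at ωB97M-V/def2-TZVP//B3LYP-D3(BJ)/def2-SVP in the gas phase that comes to 0.5 kcal/mol.

How high is the pass, and how much does the answer depend on the method? Keeping the structures of the saddle point and of the minima on both sides as B3LYP-D3(BJ)/def2-SVP gave them, the barrier in free energy (harmonic, 1 atm) above the minimum at the reactant end of the path in the gas phase is 11.7 kcal/mol at B3LYP-D3(BJ)/def2-SVP, 11.4 kcal/mol at B3LYP-D3(BJ)/6-31G(d), 14.7 kcal/mol at M06-2X/6-311+G(d,p), 12.7 kcal/mol at M06-2X/6-31G(d) and 12.1 kcal/mol at ωB97M-V/def2-TZVP. The blind forecast of 21.0 kcal/mol for the barrier in free energy (harmonic, 1 atm) above the minimum at the reactant end of the path at ωB97M-V/def2-TZVP//B3LYP-D3(BJ)/def2-SVP in the gas phase was 8.9 kcal/mol too high.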